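Start with the drawing and the groups at its reacting atoms: `CCC(=O)c1cc[n:3]cc1.C[C:8](=[O:7])[O:1][OH:5]>>CCC(=O)c1cc[n+:3]([O-:5])cc1.C[C:8]([OH:7])=[O:1]`.

The step drawn here, read from left to right, is an oxidation of a pyridine at nitrogen to its N-oxide by a peracid.

On the left, `CCC(=O)c1cc[n:3]cc1` is a pyridine whose ring nitrogen N3 carries no substituent, and a propanoyl group, a ketone, stands on the ring carbon opposite N3. Its partner `C[C:8](=[O:7])[O:1][OH:5]` is peracetic acid: the carbonyl carbon C8 has O7 doubly bonded to it, and a peroxy chain leads from C8 through O1 to O5, with H5 at the end. On the right, `CCC(=O)c1cc[n+:3]([O-:5])cc1` is the same pyridine with O5 bonded to N3, drawn with a plus charge on N3 and a minus charge on O5. The other product, `C[C:8](=[O:1])[OH:7]`, is acetic acid, in which O1 is the carbonyl oxygen and O7 bears the former H5. New on the product side are N3-O5 and H5-O7; gone are O5-O1 and O5-H5, and each of these four bonds has O5 or H5 at one end. At C8 the two carbon-oxygen bonds swap their drawn orders: O1-C8 rises to a double bond and C8-O7 drops to a single bond. The peracid has three oxygens, O1, O5 and O7, and the acid on the right has two, O1 and O7; O5 is the one handed over to N3.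

A single level serves throughout, B3LYP-D3(BJ)/def2-SVP in the gas phase, for geometries and harmonic frequencies too; the class is one in which two molecules become two others; both reaction energies are taken between the separate, relaxed molecules of the two sides, the reactant side's energy being taken off the product side's. The correction of this step is +0.6 kcal/mol: its reaction energy is -28.3 kcal/mol in electronic energy and -27.7 kcal/mol with zero-point energy. Zero-point energy is what vibrations hold even at absolute zero: the correction is the product side's zero-point energy less the reactant side's. Taking every class together, over 2,071 computed steps in which two molecules become two others, none larger than 23 non-hydrogen atoms, the median of the corrections is +1.2 kcal/mol and four in five fall between -0.2 kcal/mol and +1.8 kcal/mol; for a similar step of a class not counted here: add 1.2 kcal/mol to its electronic reaction energy; margin 1.4 kcal/mol. A step run backwards has the opposite correction, though, so that estimate holds only for steps like those counted. Narrowed to this class (58 counted steps) the median correction is +0.6 kcal/mol and four in five fall between +0.5 kcal/mol and +0.7 kcal/mol; the step told here stands inside that range. Knowing the class sharpens the estimate: add 0.6 kcal/mol to the electronic reaction energy of a further step to reach the one with zero-point energy, margin 0.1 kcal/mol (how far that range reaches from its median); neither margin says how accurate a reaction energy is at this level: each measures the spread of the correction. This step by the coarser rule: -27.1 kcal/mol, against -27.7 kcal/mol from the calculation, a gap of 0.6 kcal/mol, inside that rule's margin of 1.4 kcal/mol. The class's rule on this step: -28.3 kcal/mol plus 0.6 kcal/mol gives -27.7 kcal/mol, which is the computed value to the tenth; of the two the class's rule lands nearer.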